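`C[c:8]1[n:3][n:7][cH:5][n:1][n:11]1.NC(=O)[CH:6]=[CH2:10]>>C[C@@:8]12[N:3]=[N:7][C@@H:5]([N:1]=[N:11]1)[CH2:10][C@H:6]2C(N)=O`

`C[c:8]1[n:3][n:7][cH:5][n:1][n:11]1.C1CC1[CH:6]=[CH2:10]>>C[C@@:8]12[N:3]=[N:7][C@@H:5]([N:1]=[N:11]1)[CH2:10][C@H:6]2C1CC1`

The two reactions shown share their class: either one, taken from left to right as drawn, is a Diels-Alder reaction of an azine with an alkene or allene.

The single change between the two structures is the group on C6: a carbamoyl group, a carbon bearing a doubly bonded oxygen and an amino group, in the carbamoyl member, and a cyclopropyl group, a three-membered carbon ring joined through one of its carbons, in the cyclopropyl member. On the left-hand side of both reactions stand two molecules: the methyl-substituted six-membered ring of C8, N3, N7, C5, N1 and N11, which holds four nitrogen atoms, and an alkene with its double bond between C6 and C10, C10 being a methylene end. On the right-hand side stands one bicyclic molecule. It has two bonds that the left-hand side lacks: C8-C6 forms and C5-C10 forms. C6-C10 drops to a single bond. Within the former ring, C8-N3, C8-N11, N7-C5 and N1-C5 drop to single bonds, and N3-N7 and N11-N1 rise to double bonds. C8 and C5 become the bridgeheads, joined by three two-atom bridges. The changed group stands on C6 on each side: on the left-hand side on one end of the double bond, next to C10; on the right-hand side on a carbon of the new bond C8-C6, next to C8 and C10.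

A reaction energy is, for both members, the difference between the separate, relaxed molecules of the two sides, left-hand side subtracted from right-hand side; what is compared throughout is the electronic reaction energy at B3LYP-D3(BJ)/def2-SVP; the four numbers rest on the structures optimised in the gas phase; a difference of 1.0 kcal/mol or less is too close to call; above that, the lower reaction energy is the more negative or less positive one. The carbamoyl member's reaction energy in the gas phase amounts to -22.9 kcal/mol, the cyclopropyl member's to -22.2 kcal/mol; neither is named as the lower, since 0.7 kcal/mol is too close to call. Taken in a conductor-like polarizable continuum model of acetonitrile, the reaction energy is -19.3 kcal/mol in the carbamoyl member's case and -21.5 kcal/mol in the cyclopropyl member's, so that the cyclopropyl member lies 2.2 kcal/mol lower. Subtracting the carbamoyl member's reaction energy from the cyclopropyl member's gives the energy of a formal exchange: the cyclopropyl member's reaction forwards, the carbamoyl member's backwards. From the gas phase to the conductor-like model of acetonitrile, +3.6 kcal/mol is the shift of the carbamoyl member's reaction energy and +0.7 kcal/mol that of the cyclopropyl member's; with its sign, the difference is +0.7 kcal/mol before and -2.2 kcal/mol after the change, 2.9 kcal/mol apart. For this class the count runs over 319 pairs, which draw on 277 reactions: by size, reaction energies shift by 1.5 kcal/mol in the median and differences change by 0.7 kcal/mol; eight in ten differences change by no more than 1.3 kcal/mol; for the 233 pairs that can be ranked in the gas phase, the ranking in the conductor-like model of acetonitrile is the same in 207, reversed in none and too close to call in 26; the pairs counted for the class include this pair. On a further pair from this class, take the difference as it stands in the gas phase and use that value in the conductor-like model of acetonitrile: eight pairs out of ten stay within 1.3 kcal/mol; the ranking is kept in 207 of 233 ranked pairs; a difference changes by 0.7 kcal/mol in the median, a reaction energy on its own shifts by 1.5 kcal/mol: at least twice as much; agreement between the two settings is counted; the accuracy of the continuum model is a separate matter. Carried over unchanged, this pair's difference would be off by 2.9 kcal/mol, outside the 1.3 kcal/mol allowed; and a ranking is possible in the conductor-like model of acetonitrile (the cyclopropyl member lower) but not in the gas phase.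

How often such an estimate holds was counted on some computed cases of the class; for further cases it may hold less often.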